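Both reactants in `O=[C:2]=[CH:5]Cl.O=[C:1]=[CH:4]Cl>>O=[C:2]1[C@H:5](Cl)[C:1](=O)[C@@H:4]1Cl` are one and the same molecule, chloroketene, drawn twice with separate labels. In `O=[C:2]=[CH:5]Cl` the terminal carbon C5 bears one chlorine and one hydrogen, and its neighbour C2 bears the oxygen, with a double bond on each side of C2. In `O=[C:1]=[CH:4]Cl` the arrangement recurs: chlorine and hydrogen stand on C4, and the oxygen stands on C1. Four carbons therefore take part, two of each kind: C2 and C1 carry oxygen, while C5 and C4 carry chlorine. The connectivity of the product fixes how the two molecules join. Each new bond links a chlorine-bearing carbon of one molecule to the oxygen-bearing carbon of the other. C5-C1 forms, and C2-C4 forms in the same step. No new bond joins the two chlorine-bearing carbons, and none joins the two oxygen-bearing carbons. At the same time as drawn, C5-C2 drops to a single bond, and C4-C1 drops to a single bond. The carbon-oxygen double bonds stay double in the drawing, and each chlorine and each hydrogen keeps its carbon. The product `O=[C:2]1[C@H:5](Cl)[C:1](=O)[C@@H:4]1Cl` is a four-membered carbocycle holding every atom of both reactants, which makes the step a head-to-tail dimerisation. Ketone carbons and chlorine-bearing carbons alternate around that ring, and each chlorine-bearing carbon is drawn with a defined configuration. Walking around the ring gives the sequence C2, C5, C1, C4, and then C2 again. Each number in a solvent rests on single points at the gas-phase geometries, in electronic energy at B3LYP-D3(BJ)/def2-SVP, and is set against the gas phase; the barrier is counted from the complex of the two partners; up to 0.5 kcal/mol counts as about the same. The calculation finds a barrier of 12.5 kcal/mol in the gas phase. The conductor-like model lowers the barrier by 4.7 kcal/mol in acetonitrile and lowers it by 2.4 kcal/mol in toluene. Chlorine stays on C5 and on C4 across the step. SMD lowers the barrier by 5.5 kcal/mol in acetonitrile and lowers it by 2.6 kcal/mol in toluene. The two continuum models part most for acetonitrile: SMD gives a barrier 0.8 kcal/mol lower than the conductor-like model. Charges are IAO charges. The labelled atoms are the two oxygen-bearing carbons C2 and C1 and the two chlorine-bearing carbons C5 and C4; at them C5-C1 forms, C2-C4 forms, C5-C2 drops to a single bond and C4-C1 drops to a single bond. The labelled atoms bear 0.14 e less charge, whatever its sign, at the transition state than at the reactant end of the path. Of every 100 steps computed alike whose labelled atoms bear over 0.10 e less charge, signs aside, at the transition state, acetonitrile in the conductor-like model lowers the barrier in 31, leaves it about the same in 37 and raises it in 32: this step is one of the 31 with the lower barrier; in SMD acetonitrile lowers this step's barrier.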